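`[CH2:1]=[NH+:4][CH2-:7].CC(C)[C:9]1=[CH:5]CCC1`

The ring in which the bonds change holds five atoms: C1, N4 and C7 come from one partner, C5 and C9 from the other. The step as drawn is `[CH2:1]=[NH+:4][CH2-:7].CC(C)[C:9]1=[CH:5]CCC1>>CC(C)[C@:9]12CCC[C@H:5]1[CH2:7][NH:4][CH2:1]2`. The step drawn here, read from left to right, is a 1,3-dipolar cycloaddition of an azomethine ylide to an alkene. The group on the reacting carbon of the ring sits under the dipole's middle atom, and the ring that holds the reacting double bond points away from that atom.

The partner `[CH2:1]=[NH+:4][CH2-:7]` is a chain of three heavy atoms with N4 in the middle. N4 carries a formal positive charge and one hydrogen; it is joined to C1 by a double bond and to C7 by a single bond. C7 carries a formal negative charge, and C1 and C7 each bear two hydrogens. The partner `CC(C)[C:9]1=[CH:5]CCC1` holds a five-membered carbon ring with one double bond in it. That double bond joins C9 to C5; C9 bears an isopropyl group and C5 bears one hydrogen.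

Two bonds form, C1-C9 and C7-C5: C1 joins the carbon bearing the isopropyl group, and C7 joins the carbon bearing one hydrogen. C1-N4 drops to a single bond, and C9-C5 drops to a single bond. In the product `CC(C)[C@:9]12CCC[C@H:5]1[CH2:7][NH:4][CH2:1]2`, N4 is a neutral nitrogen with one hydrogen, and C9 is a carbon with four carbon neighbours. C9-C5 is shared by both rings of that product.

The drawing leaves open where the transition state lies, how high it stands and how far the bonds have come there. Here the level is B3LYP-D3(BJ)/def2-SVP in the gas phase, energies are told in electronic energy and a barrier is measured from the complex of the two partners, save where something else is named. By bond order is meant the Wiberg bond order in the IAO basis. The path runs in one stage.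

Where on the path does the transition state lie? The transition state is reached at 36% of the stretch of the path in which the bonds change. The atoms to look at there are the pairs C1-C9 and C7-C5: the point at 36% of the stretch of the path in which the bonds change has an electronic energy at B3LYP-D3(BJ)/def2-SVP in the gas phase of 4.5 kcal/mol above the complex of the two partners, with 2.55 Å for C1-C9 (bond order 0.23), 2.47 Å for C7-C5 (0.24).

How high is the climb to the transition state? The calculation finds a barrier of 4.5 kcal/mol above the complex of the two partners, in electronic energy at B3LYP-D3(BJ)/def2-SVP in the gas phase. Beside it stands a barrier of 5.8 kcal/mol above the complex of the two partners, in electronic energy at ωB97M-V/def2-TZVP//B3LYP-D3(BJ)/def2-SVP in the gas phase.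

How far have the bond changes come at the transition state? Judged by how far the bond changes have come at the transition state, 23% on average (under 40% early, over 60% late), the transition state is early; the per cent of the stretch says where it lies on the way, which is another measure.

Then the pairs C1-C9 and C7-C5 are the ones to read again: the point at 74% of the stretch of the path in which the bonds change has an electronic energy at B3LYP-D3(BJ)/def2-SVP in the gas phase of 17.1 kcal/mol below the complex of the two partners, with 2.07 Å for C1-C9 (bond order 0.72), 1.96 Å for C7-C5 (0.78). The path goes on beyond the point at 74% of that stretch: the energy there is still 42.7 kcal/mol above the minimum at the product end of the path. The computed step has a reaction energy of -59.8 kcal/mol between the minima at the two ends of the path, in electronic energy at B3LYP-D3(BJ)/def2-SVP in the gas phase. On the same geometries the more reliable ωB97M-V/def2-TZVP gives this step a reaction energy of -68.5 kcal/mol.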